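Two small molecules meet in this step: partner A is `[CH2:8]=[NH+:1]/[CH:5]=C/[O-]`, which bears N1, C5 and C8, and partner B is `N[CH:7]=O`, which bears C7 and H7. C8 is a methylene end, double-bonded to the positively charged N1. On the other side of N1 stands C5, which is double-bonded to a carbon that carries the negatively charged oxygen. C7 carries an amino group, a carbonyl oxygen and H7. The product, `N[C:7](=O)[CH2:8][NH:1][CH2:5]C=O`, tells what has to change. Two bonds form, C8-C7 and C5-H7. One breaks, C7-H7. And C8-N1 drops to a single bond, as does the double bond from C5 to its neighbouring carbon, while that carbon's bond to oxygen rises to a double bond. So H7 moves from C7 to C5, and C7 ends up joined to C8. The amino group and the carbonyl oxygen stay on C7, the oxygen on the far side ends up in an aldehyde group next to C5, and N1 ends up as a secondary amine between C8 and C5.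

Does all this happen in a single passage, or does the path stop at an intermediate on the way? How stretched are the bonds at the top? How far has each one come? What does the whole thing cost, and where does it end?

In the calculation, the path runs in one stage. The optimised saddle structure has lengths of 2.05 Å for C8-C7 and 1.56 Å for C5-H7 and 1.32 Å for C7-H7 at the transition state. Against these, the ends of the path have C7-H7 at 1.11 Å at the reactant end of the path, C5-H7 at 1.11 Å at the product end of the path and C8-C7 at 1.54 Å.

To say how far each bond has come, a common measure helps: charges are IAO charges and bond orders are Wiberg bond orders in the IAO basis. For the new carbon-carbon link, C8-C7 has covered 45% of the way to its product bond order at the transition state. On the hydrogen's side, C5-H7 has covered 37% of the way to its product bond order, and C7-H7 has covered 38% of the way to its product bond order. For the old double bond, the structure has C8-N1 with a bond order of 1.27. The three forming and breaking bonds have made 40% of their change in bond order on average, and the saddle point is central.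

What is moving at the saddle point? The structure has a single imaginary frequency of 989i cm-1. Of the stretching of the three forming and breaking bonds in the imaginary mode, C7-H7 makes up 49%, and of the stretching of the three forming and breaking bonds in the imaginary mode, C5-H7 makes up 47%. And which partner hands over charge? Partner A has given up 0.08 e of charge at the transition state, and partner B has taken up 0.08 e of charge at the transition state.

Now the price. Energies are given in electronic energy at B3LYP-D3(BJ)/def2-SVP in the gas phase, unless something else is named, and a barrier is counted from the complex of the two partners. Getting over the top takes a barrier of 32.4 kcal/mol in electronic energy above the complex of the two partners at B3LYP-D3(BJ)/def2-SVP in the gas phase. What does it take to bend each partner into shape? Here the electronic distortion energy of partner B at B3LYP-D3(BJ)/def2-SVP in the gas phase, 21.1 kcal/mol, is smaller than that of partner A, 30.0 kcal/mol. Where does the step finish? The calculation closes it with a -29.2 kcal/mol reaction energy in electronic energy between the minima at the two ends of the path at B3LYP-D3(BJ)/def2-SVP in the gas phase.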